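Two bonds have to be made in `CO[C:2]([CH:1]=[CH2:9])=[CH2:6].c1ccc([CH:7]=[S:4])cc1>>CO[C:2]1=[CH:1][CH2:9][S:4][C@@H:7](c2ccccc2)[CH2:6]1`: C6-C7 and C9-S4. No bond is drawn as breaking outright; the double bonds move. C7-S4 drops to a single bond, C1-C9 and C6-C2 each drop to a single bond, and C2-C1 rises to a double bond. The new ring holds six atoms: C2, C1, C9, S4, C7 and C6. The methoxy group stays on C2, and the phenyl group stays on C7.

The step drawn here, read from left to right, is a hetero-Diels-Alder reaction of a diene with a thiocarbonyl compound.

The transition state is exo, and its reacting atoms form a ring of six atoms. How high is the pass between these structures? One saddle point can be quoted as several numbers, all correct. Which kind of energy is being counted, at which level of theory, and in which medium?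

Start from the plainest count. What follows is electronic energy at ωB97M-V/def2-TZVP on geometries from B3LYP-D3(BJ)/def2-SVP in the gas phase, with each barrier counted from the separated molecules, wherever nothing else is named. The step then has a barrier of 11.2 kcal/mol at ωB97M-V/def2-TZVP//B3LYP-D3(BJ)/def2-SVP in the gas phase, in electronic energy, above the separated molecules.

What happens to that number when the molecules are allowed their vibrations? With zero-point energy included, the step has a barrier of 12.4 kcal/mol at ωB97M-V/def2-TZVP//B3LYP-D3(BJ)/def2-SVP in the gas phase, in electronic energy with zero-point energy, above the separated molecules. Enthalpy is the next kind, and the calculation arrives at a barrier of 12.0 kcal/mol at ωB97M-V/def2-TZVP//B3LYP-D3(BJ)/def2-SVP in the gas phase, in enthalpy, above the separated molecules. Free energy comes next, with a barrier of 25.3 kcal/mol at ωB97M-V/def2-TZVP//B3LYP-D3(BJ)/def2-SVP in the gas phase, in free energy (harmonic, 1 atm), above the separated molecules.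

How are the soft vibrations handled? Grimme's treatment gives each vibration an entropy between that of a harmonic oscillator and that of a free rotor, nearer the rotor the softer the vibration, while zero-point energy and enthalpy stay harmonic. That treatment brings a barrier of 26.4 kcal/mol at ωB97M-V/def2-TZVP//B3LYP-D3(BJ)/def2-SVP in the gas phase, in free energy (low modes after Grimme, 1 atm), above the separated molecules.

And the standard state? The harmonic route, taken to its other standard state, comes to a barrier of 23.4 kcal/mol at ωB97M-V/def2-TZVP//B3LYP-D3(BJ)/def2-SVP in the gas phase, in free energy (harmonic, 1 M), above the separated molecules. Grimme's route, taken the same way, comes to a barrier of 24.5 kcal/mol at ωB97M-V/def2-TZVP//B3LYP-D3(BJ)/def2-SVP in the gas phase, in free energy (low modes after Grimme, 1 M), above the separated molecules.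

What does the number do when the level changes and the geometries are kept? Level after level on the same structures (the saddle point and the minima on both sides, from B3LYP-D3(BJ)/def2-SVP), the barrier in electronic energy above the separated molecules in the gas phase reads 5.3 kcal/mol at B3LYP-D3(BJ)/def2-SVP, 8.3 kcal/mol at M06-2X/6-31G(d), 5.1 kcal/mol at PBE0-D3(BJ)/def2-TZVP, 10.0 kcal/mol at ωB97X-D/def2-SVP and 11.2 kcal/mol at ωB97M-V/def2-TZVP. Each of the other levels can then be set against the level that made the geometries. For the first comparison, going from B3LYP-D3(BJ)/def2-SVP to M06-2X/6-31G(d)//B3LYP-D3(BJ)/def2-SVP, in electronic energy in the gas phase, raises the barrier, counted from the separated molecules, by 3.0 kcal/mol. For the second, going from B3LYP-D3(BJ)/def2-SVP to PBE0-D3(BJ)/def2-TZVP//B3LYP-D3(BJ)/def2-SVP, in electronic energy in the gas phase, moves the barrier, counted from the separated molecules, by 0.2 kcal/mol: the two values count as about the same. For the third, going from B3LYP-D3(BJ)/def2-SVP to ωB97X-D/def2-SVP//B3LYP-D3(BJ)/def2-SVP, in electronic energy in the gas phase, raises the barrier, counted from the separated molecules, by 4.7 kcal/mol.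

Does a continuum around the molecules alter the count? Take one solvent under two models: at B3LYP-D3(BJ)/def2-SVP, in electronic energy, a conductor-like polarizable continuum model of acetonitrile in place of the gas phase moves the barrier, counted from the separated molecules, by 0.4 kcal/mol: the two values count as about the same, and at B3LYP-D3(BJ)/def2-SVP, in electronic energy, the SMD (solvation model based on density) continuum model of acetonitrile in place of the gas phase moves the barrier, counted from the separated molecules, by 0.5 kcal/mol: the two values count as about the same. Take a second solvent the same way: at B3LYP-D3(BJ)/def2-SVP, in electronic energy, a conductor-like polarizable continuum model of toluene in place of the gas phase moves the barrier, counted from the separated molecules, by 0.2 kcal/mol: the two values count as about the same, and at B3LYP-D3(BJ)/def2-SVP, in electronic energy, the SMD (solvation model based on density) continuum model of toluene in place of the gas phase moves the barrier, counted from the separated molecules, by 0.1 kcal/mol: the two values count as about the same.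

Where does the step lead? The ring closes with a -30.2 kcal/mol reaction energy at ωB97M-V/def2-TZVP//B3LYP-D3(BJ)/def2-SVP in the gas phase, in electronic energy, between the minima at the two ends of the path. The geometry's own level finds a -25.2 kcal/mol reaction energy at B3LYP-D3(BJ)/def2-SVP in the gas phase, in electronic energy, between the minima at the two ends of the path.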